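The amine borane `[BH3-:3][NH3+:7]` consists of boron B3 bound to nitrogen N7. B3 carries three hydrogens, H3 among them, and a formal negative charge. N7 carries three hydrogens, H7 among them, and a formal positive charge. The aldehyde `[O:5]=[CH:8]CC(F)F` has its carbonyl carbon C8 bound to one hydrogen, to O5 by a double bond, and to a methylene group. That methylene group carries the difluoromethyl group, so the two fluorines stand on a carbon two bonds away from C8. O5 bears no hydrogen and no other group.

Written whole, the reaction is `[BH3-:3][NH3+:7].FC(F)C[CH:8]=[O:5]>>[BH2:3][NH2:7].FC(F)C[CH2:8][OH:5]`.

The step drawn here, read from left to right, is a transfer of two hydrogens from an amine borane to a carbonyl group.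

Which hydrogen goes where? H3 passes from boron to carbon: B3-H3 breaks and H3-C8 forms. H7 passes from nitrogen to oxygen: H7-N7 breaks and H7-O5 forms.

What does the carbonyl group receive? Each of its two atoms takes one of these hydrogens, C8 taking H3 and O5 taking H7, and C8-O5 drops to a single bond.

Which parts of the drawing carry no change? The methylene group and the difluoromethyl group keep all their bonds, and B3 and N7 are joined on both sides of the arrow.

What is new in the products? In `[OH:5][CH2:8]CC(F)F`, C8 now bears two hydrogens and O5 is a hydroxyl group. In `[BH2:3][NH2:7]`, B3 and N7 each bear two hydrogens, and the formal charges are gone.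

Counted from the complex of the two partners: electronic energies, gas phase, geometries from B3LYP-D3(BJ)/def2-SVP throughout. Counted from the separated molecules this step's barrier at M06-2X/def2-TZVP is 0.8 kcal/mol: the two first bind to a complex 10.2 kcal/mol below them, and it is from that complex that the climb to the saddle point starts; so the barriers here count from it.

From M06-2X/def2-TZVP to ωB97M-V/def2-TZVP this step's barrier goes from 11.0 kcal/mol to 13.0 kcal/mol: by +2.0 kcal/mol. Its class, 155 steps computed alike, has a median of +2.3 kcal/mol for that change, with eight of ten from +1.7 kcal/mol to +2.9 kcal/mol: this step lies inside that span. The barrier at M06-2X/def2-TZVP with the class's median added came within 0.6 kcal/mol of the barrier at ωB97M-V/def2-TZVP in eight of ten or more of these steps: allow for as much on a next step of the class. For this step the sum is 13.3 kcal/mol and the barrier at ωB97M-V/def2-TZVP 13.0 kcal/mol: 0.3 kcal/mol apart, within the allowance; taken as it is, the barrier at M06-2X/def2-TZVP misses that at ωB97M-V/def2-TZVP by 2.0 kcal/mol; this step is one of the 155 steps counted.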